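Which bonds change in this step, and what stands on each side of it?

Begin with the groups on the reacting atoms, as the drawing has them: `C/C(c1ccccn1)=[C:6]1\[CH2:8][C:9](=O)[O:2]1>>CC(c1ccccn1)=[C:6]=[CH2:8].O=[C:9]=[O:2]`. The step drawn here, read from left to right, is a loss of carbon dioxide from a 4-alkylidene beta-lactone to an allene.

On the left stands one molecule, and it holds a four-membered ring of three carbons and one oxygen. C9 is the carbonyl carbon of the lactone, and O2 is its ring oxygen, joined to C9 by a single bond. C8 is a methylene carbon carrying two hydrogens. C6 carries the double bond outside the ring, and the far carbon of that double bond bears a methyl group and a pyridine ring, attached through the ring carbon next to the nitrogen. The pyridine nitrogen lies three bonds from C6.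

On the right stand two molecules. One is the allene, with C6 as the central carbon of its two adjacent double bonds and C8 as its methylene end. The other is carbon dioxide, with C9 as its carbon and O2 as one of its oxygens.

Two bonds break: C8-C9 and O2-C6. They lie opposite each other in the ring and share no atom. No two atoms that are apart on the left are bonded on the right, so the step makes no bond between a new pair of atoms. C8-C6 rises to a double bond. C9-O2 rises to a double bond.

Both reaction energies are taken between the separate, relaxed molecules of the two sides, the reactant side's energy being taken off the product side's; geometries, harmonic frequencies and energies are all computed at B3LYP-D3(BJ)/def2-SVP in the gas phase; in this class one molecule becomes two; 298.15 K, every species an ideal gas at 1 atm. For this step the calculation gives a reaction energy of 1.3 kcal/mol in electronic energy and of -13.0 kcal/mol in free energy: its correction is -14.3 kcal/mol. By itself the entropy term is -12.1 kcal/mol: each of the two products has translation and rotation of its own, where the one reactant had a single share; the remaining -2.2 kcal/mol of the correction comes from zero-point energy and thermal enthalpy. Class aside, over 8,144 computed steps in which one molecule becomes two, none larger than 24 non-hydrogen atoms, the median correction is -15.1 kcal/mol, four in five from -17.1 kcal/mol to -13.3 kcal/mol; so a step of no known class is estimated by its electronic reaction energy less 15.1 kcal/mol, with 2.0 kcal/mol as the margin. That margin comes from the steps counted, most of which lose a small molecule, and does not hold for every class: many steps that split a molecule take off about 18 kcal/mol. In this one class 60 steps are counted: median correction -14.1 kcal/mol, four fifths of them between -14.3 kcal/mol and -13.6 kcal/mol; this step's own correction lies at the lower end of that range. The class's rule gives a further step's reaction energy in free energy as its electronic reaction energy less 14.1 kcal/mol, give or take 0.5 kcal/mol, that range's farthest reach from its median; the margins told here describe the correction's spread, not the reaction energy's accuracy. Worked on this step, the rule by the count of molecules gives -13.8 kcal/mol; computed: -13.0 kcal/mol; 0.8 kcal/mol apart, inside the count's margin of 2.0 kcal/mol. The class's rule on this step: 1.3 kcal/mol less 14.1 kcal/mol gives -12.8 kcal/mol, 0.2 kcal/mol from the computed -13.0 kcal/mol, inside the class's margin of 0.5 kcal/mol; here the class's rule comes nearer.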